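Start at the reactant end of the path, and trust only what is drawn: `Fc1ccccc1[C:8]#[N+:9][S-:1].C[C:6]#[C:3]Br>>C[c:6]1[s:1][n:9][c:8](-c2ccccc2F)[c:3]1Br`. The step drawn here, read from left to right, is a 1,3-dipolar cycloaddition of a nitrile sulfide to an alkyne. In `Fc1ccccc1[C:8]#[N+:9][S-:1]`, C8 carries a benzene ring with fluorine on the neighbouring ring carbon, and a triple bond joins C8 to N9; N9 bears the positive formal charge and the terminal S1 the negative one. In `C[C:6]#[C:3]Br`, a triple bond joins C6 to C3; C6 carries a methyl group and C3 a bromine atom. The product `Cc1snc(-c2ccccc2F)c1Br` has a five-membered ring of sulfur, nitrogen and three carbons.

Which end of one molecule meets which end of the other is no matter of opinion here: the labels say it. Two bonds form: C8-C3 and S1-C6. N9 stands between S1 and C8 in the ring, C3 keeps its bromine atom, C6 its methyl group and C8 its fluorinated benzene ring. That much a sceptic can accept from the drawing alone. The height of a barrier and the place of a transition state lie beyond it.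

Any claim needs its terms stated: the level is B3LYP-D3(BJ)/def2-SVP in the gas phase and the energies are given in electronic energy, unless something else is named; a barrier is counted from the complex of the two partners. Bonds need a measure as well: the bond orders are of Wiberg's kind, in the IAO basis and the charges are IAO charges.

How high is the climb from the complex to the transition state? The calculation finds a barrier of 17.8 kcal/mol in electronic energy above the complex of the two partners at B3LYP-D3(BJ)/def2-SVP in the gas phase, and beside it stands a barrier of 19.2 kcal/mol in electronic energy above the complex of the two partners at ωB97M-V/def2-TZVP//B3LYP-D3(BJ)/def2-SVP in the gas phase. The path runs in one stage.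

Where on the path does that transition state lie? The transition state comes at 22% of the stretch of the path in which the bonds change. What stands at that place between C8 and C3, and between S1 and C6? 22% into the stretch of the path in which the bonds change, the electronic energy at B3LYP-D3(BJ)/def2-SVP in the gas phase stands at 17.8 kcal/mol above the complex of the two partners; C8-C3 is 2.37 Å long (bond order 0.21), S1-C6 is 2.73 Å long (0.22). And what do the bonds themselves say of the place? Judged by how far the bond changes have come, the transition state is early.

Now the same two pairs of atoms, C8 with C3 and S1 with C6, at a point near the far end of the stretch: how long are those contacts there, and what bond order do they carry? 97% into the stretch of the path in which the bonds change, the electronic energy at B3LYP-D3(BJ)/def2-SVP in the gas phase stands at 56.3 kcal/mol below the complex of the two partners; C8-C3 is 1.48 Å long (bond order 1.16), S1-C6 is 1.89 Å long (1.07). One caution: the point at 97% of that stretch is not the path's end: its energy stands 16.0 kcal/mol above the minimum at the product end of the path. The step comes out with a reaction energy of -72.3 kcal/mol in electronic energy between the minima at the two ends of the path at B3LYP-D3(BJ)/def2-SVP in the gas phase. With the geometries unchanged, a better level, ωB97M-V/def2-TZVP, gives this step a reaction energy of -82.9 kcal/mol.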